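Start with the drawing, `C[S@:5](=[O:8])[C:9]1([CH2:7]C#N)CCCCC1`. C9 is a carbon of a six-membered ring, and besides its two ring bonds it carries two groups. One is the methylsulfinyl group, bonded through S5, with the oxygen O8 on that sulfur. The other is a cyanomethyl arm, bonded through C7, and C7 bears the cyano group and two hydrogens, one of them named H7. C9 itself has no hydrogen. Any hydrogen for O8 has to come from a neighbour of C9, and there are two kinds of neighbour. The same molecule labelled the other way, `C[S@:5](=[O:8])[C:9]1(CC#N)CCCC[CH2:1]1`, marks the second kind: C1, a ring carbon next to C9, with its hydrogen H1.

That gives a fork. Path 1 runs `C[S@:5](=[O:8])[C:9]1([CH2:7]C#N)CCCCC1>>C[S:5][OH:8].N#C[CH:7]=[C:9]1CCCCC1`. There H7-C7 breaks, H7-O8 forms, C9-S5 breaks, S5-O8 drops to a single bond, and C7-C9 rises to a double bond. Path 2 runs `C[S@:5](=[O:8])[C:9]1(CC#N)CCCC[CH2:1]1>>C[S:5][OH:8].N#CC[C:9]1=[CH:1]CCCC1`. Here H1-C1 breaks, H1-O8 forms, C9-S5 breaks, S5-O8 drops to a single bond, and C1-C9 rises to a double bond. Both paths give the same small sulfur molecule. The alkenes differ: on path 1 the double bond lies outside the ring and carries the cyano group on C7, and on path 2 it lies inside the ring, with the cyano group still out on the arm.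

The forecaster reasoned that the hydrogen would leave as something close to a proton. The forecaster reasoned that the carbon losing it would take on negative charge while the carbon-sulfur bond was only partly broken. The forecaster argued that a cyano group on C7 would stabilise that charge and make the transfer easier. The forecaster thought that C1 would get no such help from its alkyl neighbours. The forecaster reasoned that the conjugation of the path 1 alkene would be felt partly in the transition state. The forecaster expected that path 1 would have the lower barrier, and it guessed how wide the gap would be.

Unless something else is named, barriers are counted from the reactant at its lowest located minimum and given in electronic energy, in the gas phase, at ωB97M-V/def2-TZVP//B3LYP-D3(BJ)/def2-SVP. The blind forecast that path 1 would have the lower barrier holds: the barrier in electronic energy above the reactant at its lowest located minimum at ωB97M-V/def2-TZVP//B3LYP-D3(BJ)/def2-SVP in the gas phase on path 2, 38.1 kcal/mol, is higher than that on path 1, 29.8 kcal/mol. As for the size of the gap, the blind forecast of 5.0 kcal/mol for the gap by which path 1 would lie below the other, both barriers taken in electronic energy above the reactant at its lowest located minimum at ωB97M-V/def2-TZVP//B3LYP-D3(BJ)/def2-SVP in the gas phase, came out 3.3 kcal/mol too small.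

In the calculation, path 1 is favoured over path 2, of the paths computed, and the barrier in electronic energy above the reactant at its lowest located minimum at ωB97M-V/def2-TZVP//B3LYP-D3(BJ)/def2-SVP in the gas phase of path 1 lies 8.3 kcal/mol below that of path 2. The products can be set beside the reactant too: the reaction energy in electronic energy between the separate, relaxed molecules of the two sides at ωB97M-V/def2-TZVP//B3LYP-D3(BJ)/def2-SVP in the gas phase on path 2, 16.5 kcal/mol, is higher than that on path 1, 14.1 kcal/mol. The barriers can also be read at the geometry's own level: the barrier in electronic energy above the reactant at its lowest located minimum at B3LYP-D3(BJ)/def2-SVP in the gas phase on path 2, 26.4 kcal/mol, is higher than that on path 1, 18.5 kcal/mol.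

Now to the transition states themselves. Bond orders are Wiberg bond orders in the IAO basis, at B3LYP-D3(BJ)/def2-SVP. The transition state is central in both paths. Take path 1: H7-O8 stands at 53% of its change in bond order at the transition state of path 1, H7-C7 stands at 49% of its change in bond order, and C9-S5 stands at 44% of its change in bond order. For the hydrogen on its way across, at the transition state of path 1, H7-O8 and H7-C7 are about equally far along. Turning to path 2, H1-O8 stands at 46% of its change in bond order at the transition state of path 2, H1-C1 stands at 48% of its change in bond order, and C9-S5 stands at 55% of its change in bond order. Its hydrogen gives this: at the transition state of path 2, H1-C1 and H1-O8 are about equally far along. Setting the two saddle points side by side, the two paths are about the same in the mean share of their change in bond order that the three forming and breaking bonds have made and the synchronicity, all at the transition state. The sulfur bond C9-S5 breaks on both paths, and here the share of its change in bond order that C9-S5 has made at the transition state of path 1, 44%, is smaller than that at the transition state of path 2, 55%.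

Does the share of C9-S5 go along with the barrier here?

In this pair the lower barrier in electronic energy above the reactant at its lowest located minimum at ωB97M-V/def2-TZVP//B3LYP-D3(BJ)/def2-SVP in the gas phase goes with the smaller share of its change in bond order that C9-S5 has made at the transition state.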